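Read the two bonds off the drawing, `C[B:4](c1ccc([N+](=O)[O-])cc1)[CH2:6][C:9]#[N:5]>>C[B:4](c1ccc([N+](=O)[O-])cc1)[N:5]=[C:9]=[CH2:6]`: B4-N5 forms and B4-C6 breaks. Now look at what stays. Boron carries a methyl group and a para-nitrophenyl ring on both sides of the arrow, and it has three neighbours on both sides. What it exchanges is its third neighbour: on the left that is the methylene carbon C6, on the right the nitrogen N5. And the chain between those two atoms? C6-C9 rises to a double bond. C9-N5 is drawn triple on the left and double on the right. The cyano group of the reactant has become a chain with a methylene end, and C9 carries two double bonds.

The step drawn here, read from left to right, is a 1,3 shift of boron from carbon to nitrogen in alpha-boryl nitriles.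

Now, how high is the barrier? That question hides two others. Which kind of energy do you mean, and from which starting point do you count? Keep in mind that we are talking about one saddle point throughout. To begin, you need a convention: unless something else is named, barriers are counted from the reactant at its lowest located minimum and given in electronic energy, in the gas phase, at ωB97M-V/def2-TZVP//B3LYP-D3(BJ)/def2-SVP.

On that footing, the step has a 25.0 kcal/mol barrier at ωB97M-V/def2-TZVP//B3LYP-D3(BJ)/def2-SVP in the gas phase, in electronic energy, above the reactant at its lowest located minimum.

What happens when you leave the bare electronic energy? Zero-point energy is the vibrational energy that a molecule keeps even in its lowest vibrational state. Put it in, and the step has a 24.2 kcal/mol barrier at ωB97M-V/def2-TZVP//B3LYP-D3(BJ)/def2-SVP in the gas phase, in electronic energy with zero-point energy, above the reactant at its lowest located minimum. Going from electronic energy to electronic energy with zero-point energy at B3LYP-D3(BJ)/def2-SVP in the gas phase moves the barrier, counted from the reactant at its lowest located minimum, by 0.8 kcal/mol: the two values count as about the same.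

Enthalpy comes next, and here the calculation has a 23.6 kcal/mol barrier at ωB97M-V/def2-TZVP//B3LYP-D3(BJ)/def2-SVP in the gas phase, in enthalpy, above the reactant at its lowest located minimum.

And free energy? The harmonic treatment yields a 26.0 kcal/mol barrier at ωB97M-V/def2-TZVP//B3LYP-D3(BJ)/def2-SVP in the gas phase, in free energy (harmonic, 1 atm), above the reactant at its lowest located minimum. Treat the low modes after Grimme, and you read a 25.2 kcal/mol barrier at ωB97M-V/def2-TZVP//B3LYP-D3(BJ)/def2-SVP in the gas phase, in free energy (low modes after Grimme, 1 atm), above the reactant at its lowest located minimum.

What about the standard state? You can switch it in both treatments. The harmonic route then gives a 26.0 kcal/mol barrier at ωB97M-V/def2-TZVP//B3LYP-D3(BJ)/def2-SVP in the gas phase, in free energy (harmonic, 1 M), above the reactant at its lowest located minimum. The route after Grimme gives a 25.2 kcal/mol barrier at ωB97M-V/def2-TZVP//B3LYP-D3(BJ)/def2-SVP in the gas phase, in free energy (low modes after Grimme, 1 M), above the reactant at its lowest located minimum.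

That leaves the starting point of the count. Only one molecule takes part in the step as drawn, which means there are no partners to separate. You can still take the end of the path itself as your zero. Counted that way, the climb comes out as a 25.0 kcal/mol barrier at ωB97M-V/def2-TZVP//B3LYP-D3(BJ)/def2-SVP in the gas phase, in electronic energy, above the minimum at the reactant end of the path.

Where does the step lead? The calculation finds a -1.8 kcal/mol reaction energy at ωB97M-V/def2-TZVP//B3LYP-D3(BJ)/def2-SVP in the gas phase, in electronic energy, between the minima at the two ends of the path. It also finds a -9.0 kcal/mol reaction energy at B3LYP-D3(BJ)/def2-SVP in the gas phase, in electronic energy, between the minima at the two ends of the path.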